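`Cl[C:7]1=[CH:5][CH2:8][N:4]=[N:9][C@@H:1]1c1ccccc1>>Cl/[C:7]([CH:5]=[CH2:8])=[CH:1]\c1ccccc1.[N:4]#[N:9]`

`N#CC[C:7]1=[CH:5][CH2:8][N:4]=[N:9][C@H:1]1c1ccccc1>>N#CC/[C:7]([CH:5]=[CH2:8])=[CH:1]\c1ccccc1.[N:4]#[N:9]`

The two reactions shown share their class: either one, taken from left to right as drawn, is a retro-Diels-Alder loss of dinitrogen from a 3,6-dihydropyridazine to a diene.

The chloro member and the cyanomethyl member share their skeleton and every bond change as drawn. On the left-hand side of each stands one molecule, a six-membered ring of four carbon atoms and two nitrogen atoms that carries a phenyl group. On the right-hand side of each stand two molecules, dinitrogen and an open-chain diene. Around the ring, C7 is doubly bonded to C5, C5 is joined to the methylene carbon C8, C8 to N4, N4 doubly to N9, N9 to C1, and C1, which bears the phenyl group, closes the ring to C7. Two bonds break, C8-N4 and C1-N9. N9-N4, a double bond on the left-hand side, is the triple bond of dinitrogen on the right-hand side. C5-C7 drops to a single bond, while C8-C5 and C7-C1 each rise to a double bond.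

The one group that is changed sits on C7: a chlorine atom in the chloro member, and in the cyanomethyl member a cyanomethyl group bonded through its methylene carbon, with the cyano group one carbon away from C7. On the left-hand side, C7 is next to C1, whose bond to N9 breaks, and it is itself an end of both C5-C7 and C7-C1. On the right-hand side, the group stands on C7, an inner carbon of the diene, between the double bond to C1 and the single bond to C5.

The reaction energies compared are electronic ones, for the gas phase; for both members the reaction energy is taken between the separate, relaxed molecules of the two sides, right-hand side less left-hand side; reaction energies are ranked with their signs, the more negative being the lower, and not ranked at 1.0 kcal/mol or less apart; structures are not part of the comparison: reactants and products are those optimised at B3LYP-D3(BJ)/def2-SVP for both levels.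

At B3LYP/def2-SVP, -43.0 kcal/mol is computed as the reaction energy of the chloro member, -38.8 kcal/mol as that of the cyanomethyl member; the two differ by 4.2 kcal/mol, with the chloro member the lower.

At B3LYP-D3(BJ)/def2-SVP the chloro member shows a reaction energy of -37.0 kcal/mol, the cyanomethyl member one of -33.9 kcal/mol: the chloro member is lower in reaction energy by 3.1 kcal/mol.

On paper, the cyanomethyl member's reaction forwards and the chloro member's backwards add up to an exchange, whose energy is the cyanomethyl member's reaction energy less the chloro member's.

From B3LYP/def2-SVP to B3LYP-D3(BJ)/def2-SVP, +6.0 kcal/mol is the shift of the chloro member's reaction energy and +4.9 kcal/mol that of the cyanomethyl member's: the difference goes from +4.2 kcal/mol to +3.1 kcal/mol, a change of 1.1 kcal/mol.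

The count for this class covers 315 pairs built from 253 reactions: a pair's difference changes by a median of 0.4 kcal/mol, against 4.3 kcal/mol for a reaction energy alone, both as sizes; in eight pairs out of ten the change is 0.9 kcal/mol or less; of 237 pairs with a lower member at B3LYP/def2-SVP, that member is still the lower at B3LYP-D3(BJ)/def2-SVP in 217, the other one in none, and the call is too close in 20; that count includes this pair.

If the pair is a new one of this class, the difference at B3LYP/def2-SVP is kept as the estimate at B3LYP-D3(BJ)/def2-SVP, with 0.9 kcal/mol either way covering eight cases out of ten; in 217 of the 237 ranked pairs the lower member stays the same; for a single reaction energy the median shift is 4.3 kcal/mol, two times the difference's 0.4 kcal/mol or more; the accuracy of either level is not what these counts test.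

For this pair the rule is off by 1.1 kcal/mol, a miss outside the 0.9 kcal/mol that covers eight pairs in ten; the chloro member stays the lower member, at B3LYP/def2-SVP and at B3LYP-D3(BJ)/def2-SVP.

How often such an estimate holds was counted on some computed cases of the class; for further cases it may hold less often.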